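On the left, `O=[S@@:9](C1OCCO1)[O:8][CH2:6][CH:3]=[CH2:5]`: S9 carries an oxo oxygen, a ring carbon and O8, and O8 carries the chain C6, C3, C5. On the right stands `O=[S@:9](C1OCCO1)([CH2:5][CH:3]=[CH2:6])=[O:8]`. The step drawn here, read from left to right, is a [2,3] rearrangement of an allyl sulfinate to an allyl sulfone.

The ring on sulfur has five members, three carbons and two oxygens, and both oxygens sit on the carbon bonded to sulfur. C6 is a methylene carbon, C3 carries one hydrogen, and C5 is the methylene end of the double bond to C3. On the right, S9 has four neighbours, and the new one is C5, the terminal carbon of the chain. C5-S9 is the one bond that forms, and C6-O8 is the one that breaks, which leaves O8 bonded to S9 alone. C5-C3 drops to a single bond and C3-C6 rises to a double bond. O8-S9 rises to a double bond, which gives the sulfone its second oxo oxygen. In the product C5 is a methylene carbon between S9 and C3, and C6 is the methylene end of the double bond. At the transition state the reacting atoms S9, O8, C6, C3 and C5 form a ring of five atoms.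

The energies are electronic, in the gas phase; only the level of the energy changes: the geometries are those of B3LYP-D3(BJ)/def2-SVP; by reaction energy is meant the difference between the reactant and the product, each at its lowest located minimum. From B3LYP-D3(BJ)/def2-SVP to ωB97M-V/def2-TZVP this step's reaction energy goes from 2.9 kcal/mol to -11.3 kcal/mol: a shift of -14.2 kcal/mol; the two levels give the reaction energy opposite signs. Within the class, over 97 counted steps, the shift has its median at -14.6 kcal/mol; -15.5 kcal/mol to -13.5 kcal/mol holds eight of ten; this step is among those counted and lies inside that span. As to a further step of the class, the estimate of the reaction energy at ωB97M-V/def2-TZVP is the value at B3LYP-D3(BJ)/def2-SVP less 14.6 kcal/mol, usually to within 1.1 kcal/mol, that span's farthest reach from its median; the margin tells how well the one level can stand in for the other in this class, not how accurate either is. This step by the rule: 2.9 kcal/mol less 14.6 kcal/mol comes to -11.7 kcal/mol, against -11.3 kcal/mol at ωB97M-V/def2-TZVP, a gap of 0.4 kcal/mol, inside the margin.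

How often such an estimate holds was counted on some computed cases of the class; for further cases it may hold less often.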